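Which bonds change in this step, and how does its barrier stand among the steps of its class? The answer starts at the reacting atoms of `Brc1ccc([C:2]#[N+:3][CH-:7][C:9](C2CC2)=[O:4])cc1>>Brc1ccc(-[c:2]2[o:4][c:9](C3CC3)[cH:7][n:3]2)cc1`: a para-bromophenyl ring sits on C2, one hydrogen on C7, and a cyclopropyl group on C9. As drawn, from left to right, this step is a ring closure of a C-acyl nitrile ylide to an oxazole. In the reactant `[O:4]=[C:9]([CH-:7][N+:3]#[C:2]c1ccc(Br)cc1)C1CC1`, C2 carries a triple bond to N3, and N3 bears a formal positive charge. N3 is joined by a single bond to C7, which bears a formal negative charge. C7 is joined by a single bond to C9, the carbon of a ketone group, whose double bond goes to O4. O4 and C2 are the two ends of this open chain of five atoms, and they are not bonded to each other. One bond forms: C2-O4, which closes the chain. In the same step C9-O4 drops to a single bond, C7-C9 rises to a double bond, and the triple bond C2-N3 drops to a double bond. The product `Brc1ccc(-[c:2]2[n:3][cH:7][c:9](C3CC3)[o:4]2)cc1` carries no formal charges and holds a new five-membered ring with one oxygen and one nitrogen in it. C2 now bears the bromophenyl ring, O4 and N3, while O4 has two single bonds, to C2 and C9. On geometries from B3LYP-D3(BJ)/def2-SVP throughout: electronic energies in the gas phase, with barriers from the reactant at its lowest located minimum. The barrier of this step: 2.2 kcal/mol at M06-2X/def2-TZVP; 0.6 kcal/mol at ωB97M-V/def2-TZVP; the move, -1.6 kcal/mol. In its class the 53 steps computed alike have a median move of -1.9 kcal/mol; between -3.2 kcal/mol and -1.3 kcal/mol fall eight of ten moves: this step lies inside that span. What carries over to a next step computed alike is the barrier at M06-2X/def2-TZVP plus the class's median, with an allowance of 1.3 kcal/mol, as an estimate of the barrier at ωB97M-V/def2-TZVP: no fewer than eight of ten counted steps lay within the allowance. This step's own barriers, 2.2 kcal/mol at M06-2X/def2-TZVP and 0.6 kcal/mol at ωB97M-V/def2-TZVP, differ by 1.6 kcal/mol; the sum comes to 0.3 kcal/mol with the median, 0.3 kcal/mol away: within the allowance. This step is not among the 53 steps counted.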